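`CCO[C@H:3]1[O:7][O:6][O:2][C@@H:9]1C`

Take the bonds C9-C3 and O6-O7, and find them in this reaction: `CCO[C@H:3]1[O:7][O:6][O:2][C@@H:9]1C>>C/[CH:9]=[O+:2]\[O-:6].CCO[CH:3]=[O:7]`. As drawn, from left to right, this step is a cycloreversion of a primary ozonide to a carbonyl oxide and a carbonyl compound. What is the reactant? It is a five-membered ring of two carbons and three oxygens. You read its atoms as C3, O7, O6, O2 and C9, and C9 is bonded back to C3. What sits on the carbons? C3 carries an ethoxy group and a hydrogen, and C9 carries a methyl group and a hydrogen. Now the product side: C9-C3 breaks and O6-O7 breaks, and you have two molecules. One is the carbonyl oxide, where C9-O2 rises to a double bond, O2 bears the positive formal charge and O6 the negative one. The other is ethyl formate, where O7-C3 rises to a double bond. Which atoms meet as new partners? None do: each double bond joins two atoms that were neighbours in the ring.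

The geometries come from B3LYP-D3(BJ)/def2-SVP and stay the same at both levels; a reaction energy is the difference between the separate, relaxed molecules of the two sides; the comparison is of electronic energies in the gas phase. For this step the calculation gives a reaction energy of -14.2 kcal/mol at M06-2X/def2-TZVP and of -12.9 kcal/mol at ωB97M-V/def2-TZVP: a shift of +1.3 kcal/mol. Within the class, over 31 counted steps, the median shift is +0.8 kcal/mol, with eight of ten between +0.4 kcal/mol and +1.1 kcal/mol; this step, one of those counted, lies over that span. As to a further step of the class, the reaction energy at ωB97M-V/def2-TZVP is estimated as the one at M06-2X/def2-TZVP plus 0.8 kcal/mol, allowing 0.4 kcal/mol, that span's farthest reach from its median; the margin is on the shift between the two levels alone, not on how accurate either level is. Applied to this step, the rule turns -14.2 kcal/mol into -13.4 kcal/mol (plus 0.8 kcal/mol); the value computed at ωB97M-V/def2-TZVP is -12.9 kcal/mol, a gap of 0.5 kcal/mol, outside the margin.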